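The bonds that change appear in the step `[Rh+2:4]<-1<-2<-3<-4([O:5]C(C)=[O:6])(<-[cH-]5[cH]4[cH]1[cH]2[cH]53)<-[n:3]1c(-c2sc(c[cH:1]2)NC(=O)OCc2ccc(cc2)F)ccnc1NC>>[Rh+2:4]<-1<-2<-3<-4<-5(<-[O:5]=C([OH:6])C)(<-[cH]6[cH]5[cH-]2[cH]3[cH]46)[c:1]2c(sc(c2)NC(=O)OCc2ccc(cc2)F)-c2ccnc(NC)[n:3]12`, where in the drawing Rh4-C1 and H1-O6 form while C1-H1 breaks. A neural network potential named OrbMol v2 supplied the energies and geometries. The ligands on Rh4 at the start include cyclopentadienyl and acetate. The acetate holds the metal through O5 alone, and the pyrimidine nitrogen N3 completes the set, while the five carbons of the remaining ring hold the metal side-on on both sides of the step. The pyrimidine carries a methylamino group on the carbon beside N3 and a thiophene on the other carbon beside N3. C1 is the thiophene carbon next to that junction, and it carries H1. The thiophene also carries a carbamate, which ends in a benzyl group with fluorine at the para position. In kind, the step is a metalation of an aromatic carbon by rhodium, with the proton passed to a bound carboxylate. Once Rh4-C1 exists, a five-membered ring runs through Rh4, C1, two carbons and N3, and the acetic acid left behind stays on the metal through O5, with the former H1 on O6.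

The drawing leaves the geometry open. Does C1 lie near the metal before any bond is drawn? At the start C1 is within reach of Rh4, a contact that is not drawn. How far has the proton travelled at the transition state? C1-H1 is 1.08 Å at the start and 1.30 Å at the saddle. At the transition state H1-O6 is 1.35 Å, at the end 0.98 Å. Does it pass in a line between carbon and oxygen? The angle C1-H1-O6 measures 168° at the transition state. How does the metal-carbon contact develop along the step? At the start Rh4-C1 is 2.47 Å, at the transition state 2.18 Å, at the end 2.02 Å. Does O5 keep its hold on the metal? Rh4-O5 reads 2.08 Å at the saddle point, against 2.04 Å at the start and 2.14 Å at the end. And the nitrogen anchor? Rh4-N3 moves from 2.08 Å through 2.09 Å at the transition state to 2.10 Å. How are the three donors arranged around Rh4? The angle O5-Rh4-C1 is 101° in the transition structure, and at the saddle point the angle N3-Rh4-C1 is 78°, at the end 79°.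

What does the energy account leave aside? The whole is a cation with one charge, computed without a counterion. OrbMol v2 approximates ωB97M-V/def2-TZVPD; a small network taught at that level on like steps corrected the electronic energies. Zero-point energy is left out of the electronic energies, while a hydrogen moves in this step. Gas-phase electronic energy is meant, counted from the starting minimum. The step passes a saddle point 9.5 kcal/mol above the start. The barrier is that of one initial conformer. The barrier is counted from the form with one free carboxylate arm, not from the chelate. Counted from the start, the final form is 9.1 kcal/mol lower. The same profile gives 18.6 kcal/mol for the reverse step.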